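Which bonds have to be made and broken in `C[B@@H-:1](c1ccccc1)[N+:8](C)=[CH2:9]>>C[B:1](c1ccccc1)[N:8](C)[CH3:9]`, and what are the molecules on its two sides? The step drawn here, read from left to right, is a hydride shift from boron to carbon in the Lewis adduct of a borane and an imine. The step starts from the Lewis adduct of the borane and the imine, and the B-N bond stays; the saddle point and the path are computed here for that adduct alone, in the gas phase.

The H1-C9 bond has to be made and the B1-H1 bond has to be broken: H1 passes from B1 to C9. The left side is one molecule, `[CH2:9]=[N+:8](C)[B@@H-:1](C)c1ccccc1`. Its B1 carries four different substituents, a methyl group, a phenyl ring, H1 and N8; it bears the formal negative charge and is drawn as a stereocentre. Its N8 carries a methyl group, B1 and a double bond to C9, and it bears the formal positive charge. C9 is a methylene end with two hydrogens. The right side is also one molecule, `C[B:1](c1ccccc1)[N:8](C)[CH3:9]`, and it is drawn with no formal charge on any atom. In it, B1 has three substituents, a methyl group, a phenyl ring and N8, and it is drawn with no stereocentre. The C9-N8 bond drops to a single bond. C9 bears three hydrogens, the former H1 among them, and is a methyl group on N8, which carries a second methyl group beside B1.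

Electronic energies in the gas phase are used throughout; a reaction energy is the difference between the reactant and the product, each at its lowest located minimum; both levels are run on one set of geometries, from B3LYP-D3(BJ)/def2-SVP. This step's reaction energy reads -32.6 kcal/mol at B3LYP-D3(BJ)/def2-SVP and -31.4 kcal/mol at B3LYP-D3(BJ)/def2-TZVP: the reaction energy shifts by +1.2 kcal/mol. Over 90 counted steps of this class, the median shift is +1.3 kcal/mol and eight of ten fall between +0.9 kcal/mol and +1.6 kcal/mol; this step is among those counted and lies inside that span. With a further step of this class in hand, its reaction energy at B3LYP-D3(BJ)/def2-SVP plus 1.3 kcal/mol stands for the one at B3LYP-D3(BJ)/def2-TZVP, with a margin of 0.4 kcal/mol, as far as that span reaches from the median; the margin tells how well the one level can stand in for the other in this class, not how accurate either is. Worked on this step, -32.6 kcal/mol plus 1.3 kcal/mol makes -31.3 kcal/mol; the value computed at B3LYP-D3(BJ)/def2-TZVP is -31.4 kcal/mol; the difference, 0.1 kcal/mol, is inside the margin.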